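In `Cl[C:2](=[CH2:3])[CH:1]=[O:4]` a chlorine atom and a formyl group share C2, the formyl carbon C1 bears one hydrogen and the oxygen O4, and C3 at the other end of the carbon-carbon double bond is a methylene end. In `CO[C:5](OC)=[CH2:8]` two methoxy groups share C5, and C8 is a methylene end. The step as drawn is `Cl[C:2](=[CH2:3])[CH:1]=[O:4].CO[C:5](OC)=[CH2:8]>>CO[C:5]1(OC)[O:4][CH:1]=[C:2](Cl)[CH2:3][CH2:8]1`. As drawn, from left to right, this step is a hetero-Diels-Alder reaction of a heterodiene with an alkene.

The heterodiene is the four-atom chain C3, C2, C1, O4, with double bonds at C3-C2 and C1-O4 and a single bond at C2-C1 linking them. The alkene brings the two atoms C5 and C8, joined by a double bond. Its two ends are unlike: C8 carries two hydrogens, and C5 carries two oxygens. The ends of the chain are unlike as well, with carbon at C3 and oxygen at O4. As drawn, the methylene end C3 meets the methylene end C8, and O4 meets the dimethoxy carbon C5. The new bond C3-C8 joins two carbons, and the new bond O4-C5 joins an oxygen to a carbon. Two bonds form and none breaks. C3-C2 drops to a single bond, C1-O4 drops to a single bond, and C8-C5 drops to a single bond, while C2-C1 rises to a double bond. The product holds a new six-membered ring of five carbons and one oxygen. The one double bond of that ring joins C1 and C2, with the chlorine still on C2, and C5 now bears three oxygens.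

The geometries come from B3LYP-D3(BJ)/def2-SVP; the barriers, electronic energies in the gas phase, count from the complex of the two partners. Counted from the separated molecules this step's barrier at B3LYP-D3(BJ)/def2-SVP is 1.8 kcal/mol: the two first bind to a complex 8.1 kcal/mol below them, and it is from that complex that the climb to the saddle point starts; so the barriers here count from it. The depth of the complex is no sharp number here: in a double-zeta basis close partners borrow each other's basis functions, and that lowers both the complex and the transition state by a few kcal/mol against the separated molecules. This step's barrier reads 9.9 kcal/mol at B3LYP-D3(BJ)/def2-SVP and 15.9 kcal/mol at ωB97M-V/def2-TZVP, a move by +6.0 kcal/mol. Eight of ten of the 153 steps of its class computed alike show a move between +4.3 kcal/mol and +5.6 kcal/mol, with a median of +5.0 kcal/mol: this step lies over the upper end of that span. The barrier at B3LYP-D3(BJ)/def2-SVP with the class's median added came within 0.7 kcal/mol of the barrier at ωB97M-V/def2-TZVP in eight of ten or more of these steps: allow for as much on a next step of the class. For this step the sum did not come within the allowance: 14.9 kcal/mol, 1.0 kcal/mol from its barrier at ωB97M-V/def2-TZVP; taken as it is, the barrier at B3LYP-D3(BJ)/def2-SVP misses that at ωB97M-V/def2-TZVP by 6.0 kcal/mol; this step is one of the 153 steps counted.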